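`CO[C:1]1=[C:9](C2OCCO2)[C@H:5]2CC[C@@H:8]1[C:4]2=[O:3]`

A methoxy group sits on C1 and a dioxolane ring on C9 in the reaction `CO[C:1]1=[C:9](C2OCCO2)[C@H:5]2CC[C@@H:8]1[C:4]2=[O:3]>>CO[C:1]1=[CH:8]CC[CH:5]=[C:9]1C1OCCO1.[C-:4]#[O+:3]`. C1 and C9 are joined by the double bond of the reactant. C9 is bonded to the bridgehead C5, and C1 is bonded to the other bridgehead, C8. Each bridgehead carries one hydrogen, and a chain of two methylene groups links them on one side. On the other side the carbonyl carbon C4 spans them as a bridge of a single atom, with O3 attached to it. The step drawn here, read from left to right, is a cheletropic loss of carbon monoxide from a cyclic ketone to a diene. Read from the drawing, C5-C4 and C8-C4 break, and C4 leaves with O3 as carbon monoxide. C5-C9 rises to a double bond, C1-C8 rises to a double bond, C4-O3 rises to a triple bond, and C9-C1 drops to a single bond. The four carbons C8, C1, C9 and C5 then form the diene of the product, with the methoxy group still on C1 and the dioxolane ring still on C9.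

From these structures the forecaster expected cleavage of both bridge bonds to let the ring flatten into a conjugated diene and to expel a very stable small molecule. The forecaster assumed that the two bonds to C4 would loosen in a single transition state. It expected a path of one stage with no intermediate. The two bonds should still differ, given the two different groups on the alkene. The forecaster reasoned that stretching C5-C4 would relay electron-poor character from C5 through C9 to C1, where the methoxy oxygen could stabilise it. It thought that stretching C8-C4 would instead put the methoxy group at the central position of the allylic fragment, with less stabilisation. The forecaster judged the dioxolane group to be mildly withdrawing and expected it to do little for that alternative. C5-C4 was therefore expected to break ahead of C8-C4. The forecaster reasoned that a strongly downhill reaction should have no late transition state. It also reasoned that considerable stretching would be needed before the diene conjugation paid off, so the transition state should be central. The forecaster expected the methoxy group to lower the barrier somewhat, and it thought that loss of the bridge would lower it as well.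

The path itself can now be followed. Bond orders are Wiberg bond orders in the IAO basis. Energies are given in electronic energy at B3LYP-D3(BJ)/def2-SVP in the gas phase, unless something else is named, and a barrier is counted from the minimum at the reactant end of the path. The two bonds that tie C4 to the bridgeheads are the ones to watch along the way. 2% into the stretch of the path in which the bonds change, the electronic energy at B3LYP-D3(BJ)/def2-SVP in the gas phase stands at 11.0 kcal/mol above the minimum at the reactant end of the path; C5-C4 is 1.58 Å long (bond order 0.89), C8-C4 is 1.65 Å long (0.83).

How high does the path go, and where is its top? The transition state lies at 48% of the stretch of the path in which the bonds change. The next place to look is the pair of bonds to C4 at that saddle point. 48% into the stretch of the path in which the bonds change, the electronic energy at B3LYP-D3(BJ)/def2-SVP in the gas phase stands at 34.9 kcal/mol above the minimum at the reactant end of the path; C5-C4 is 2.03 Å long (bond order 0.44), C8-C4 is 2.12 Å long (0.39). The calculation sets the height of this saddle point at a 34.9 kcal/mol barrier in electronic energy above the minimum at the reactant end of the path at B3LYP-D3(BJ)/def2-SVP in the gas phase. Alongside it stands a 38.3 kcal/mol barrier in electronic energy above the minimum at the reactant end of the path at ωB97M-V/def2-TZVP//B3LYP-D3(BJ)/def2-SVP in the gas phase. The blind forecast of 27.0 kcal/mol for the barrier in electronic energy above the minimum at the reactant end of the path at B3LYP-D3(BJ)/def2-SVP in the gas phase was 7.9 kcal/mol too low. The blind forecast that the transition state would be central holds: judged by how far the bond changes have come, the transition state is central.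

What shape does the whole path have? The forecast that the path would run in one stage holds: the path runs in one stage.

Do the two bonds change together or one after the other? C5-C4 reaches half of its change at 46% of the stretch of the path in which the bonds change, and C8-C4 reaches half of its change at 42% of that stretch. On the sequence of the two cleavages, the blind forecast that C5-C4 would change before C8-C4 along the path stays open: the calculation does not settle it.

The last place to read lies beyond the saddle point, again at the two bonds to C4. 98% into the stretch of the path in which the bonds change, the electronic energy at B3LYP-D3(BJ)/def2-SVP in the gas phase stands at 17.6 kcal/mol above the minimum at the reactant end of the path; C5-C4 is 2.61 Å long (bond order 0.05), C8-C4 is 2.65 Å long (0.06). At 98% of that stretch the path is not yet at its end: the energy there lies 11.4 kcal/mol above the minimum at the product end of the path. The step has a reaction energy in electronic energy between the minima at the two ends of the path at B3LYP-D3(BJ)/def2-SVP in the gas phase that comes to 6.2 kcal/mol.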